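The reacting atoms of `[N-:7]=[N+:8]=[CH:5][C:4](=O)[CH2:2]c1ccccn1` lie in a short chain around the carbonyl carbon C4, which carries the oxygen and has two carbon neighbours. One neighbour is C5, the diazo carbon, which bears one hydrogen and is doubly bonded to N8, the positively charged middle nitrogen of the diazo group. N8 is in turn bonded to the negatively charged terminal nitrogen N7. The other neighbour of C4 is C2, a methylene carbon with two hydrogens, and C2 carries the pyridine ring, attached through the ring carbon next to the ring nitrogen. The labelled structure is `O=[C:4]([CH:5]=[N+:8]=[N-:7])[CH2:2]c1ccccn1`. The pyridine ring is six-membered and contains one nitrogen atom; its atoms carry no labels, and its bonds stay as drawn throughout the reaction.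

The change is drawn as one step. C2 moves from C4 to C5, so the C2-C4 bond breaks and the C2-C5 bond forms. In the same step the C5-N8 bond breaks, and the C4-C5 bond rises to a double bond. N7 and N8 leave as molecular nitrogen, `N#N`, with a triple bond between them. The organic product is the ketene `O=[C:4]=[CH:5][CH2:2]c1ccccn1`. In it, C4 keeps the oxygen and is doubly bonded to both the oxygen and C5. C5 keeps its hydrogen and now carries the methylene carbon C2. C2 keeps its two hydrogens and the pyridine ring, so the whole pyridylmethyl unit has passed from C4 to C5.

As drawn, this reaction is a Wolff rearrangement; a card of that class is counted over 56 such reactions that we have computed ourselves, each with a path that joins its two ends; all of them start from a diazoketone in which a primary carbon shifts (Wolff). At ωB97M-V/def2-TZVP//B3LYP-D3(BJ)/def2-SVP in the gas phase, all energies are electronic; a barrier counts from the minimum at the reactant end of the path. The card's median barrier is 34.0 kcal/mol, and eight of ten of its barriers lie between 33.0 kcal/mol and 36.1 kcal/mol. The card's test on itself: each member is left out in turn and given the median of the others; the mean absolute error is 1.0 kcal/mol, and 88% of the estimates lie within two kcal/mol. The card's estimate for this reaction, made without it, comes to 34.0 kcal/mol. Its calculated barrier is 33.6 kcal/mol. Against the card's middle eight tenths this barrier lies inside the span. The estimate came out 0.4 kcal/mol too high, a miss smaller than the card's mean error of 1.0 kcal/mol. At the saddle point, C2-C5 measures 2.20 Å to 2.24 Å in eight of ten of the card's reactions, 2.22 Å by the card's estimate and 2.23 Å in the calculation; C2-C4 measures 1.59 Å to 1.64 Å in eight of ten of the card's reactions, 1.60 Å by the card's estimate and 1.61 Å in the calculation; C5-N8 measures 2.11 Å to 2.23 Å in eight of ten of the card's reactions, 2.19 Å by the card's estimate and 2.14 Å in the calculation. Judged by how far the bond changes have come, the transition state is early.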